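The ring of atoms in which the bonds change is built from the two molecules of this reaction: `C/[CH:1]=[N+:5](/C)[O-:8].C/[N:7]=[CH:9]/CC(F)(F)F>>C[C@H:1]1[N:5](C)[O:8][C@@H:9](CC(F)(F)F)[N:7]1C`. As drawn, from left to right, this step is a 1,3-dipolar cycloaddition of a nitrone to an imine. At the saddle point the reacting atoms C1, N5, O8, C9 and N7 form that ring of five atoms, in the endo arrangement. The nitrone contributes three of them. C1 carries a methyl group and a hydrogen and is double-bonded to N5. N5 carries a methyl group and the formal positive charge, and it is also bonded to O8, which carries the formal negative charge. The imine contributes the other two. N7 carries a methyl group and is double-bonded to C9, and C9 carries a hydrogen and a methylene group that ends in a trifluoromethyl group. Two bonds form: C1-N7 joins the nitrone carbon to the imine nitrogen, and O8-C9 joins the nitrone oxygen to the imine carbon. C1-N5 drops to a single bond, and N7-C9 drops to a single bond. The product has a new five-membered ring, free of formal charges and double bonds, with stereocentres at C1 and C9. One level throughout, B3LYP-D3(BJ)/def2-SVP, gas phase, geometries and harmonic frequencies included; in this class two molecules meet at the saddle point; each barrier is taken from the separated molecules. The energy that vibrations keep at absolute zero, the zero-point energy, differs between starting point and saddle point: that difference is added to the electronic barrier. +2.1 kcal/mol: that is the correction of this step, whose barrier is 7.3 kcal/mol in electronic energy and 9.4 kcal/mol with zero-point energy. Four in five of 64 counted steps of the class show a correction from +1.6 kcal/mol to +2.2 kcal/mol, median +2.0 kcal/mol; this step's correction lies inside that range. The rule to carry over: electronic barrier plus 2.0 kcal/mol gives the barrier with zero-point energy, within 0.4 kcal/mol for at least four in five counted steps. Tried on this step: 7.3 kcal/mol and 2.0 kcal/mol add up to 9.3 kcal/mol; the calculation gives 9.4 kcal/mol: 0.1 kcal/mol off, inside the margin.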